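`C/[N:4]=[N+:6](\C)[N-:9]C(=O)CC#N.Br[C:1]#[CH:5]>>C[N:4]1[N:6](C)[N:9](C(=O)CC#N)[C:1](Br)=[CH:5]1` and `C/[N:4]=[N+:6](\C)[N-:9]C(=O)C(F)F.Br[C:1]#[CH:5]>>C[N:4]1[N:6](C)[N:9](C(=O)C(F)F)[C:1](Br)=[CH:5]1`.

One class holds both reactions shown: taken from left to right as drawn, either one is a 1,3-dipolar cycloaddition of an azimine to an alkyne.

Same in the cyanomethyl member and the difluoromethyl member: the alkyne on the left-hand side and the azimine chain of three nitrogens, N4, N6 and N9. The cyanomethyl member is the reaction drawn first, the difluoromethyl member the one drawn second. Left-hand side, each time: two separate molecules. The alkyne carries bromine on C1 and hydrogen on C5. In the azimine, N4 is double-bonded to N6, N6 has a formal plus charge and N9 a formal minus charge; N4 and N6 each carry a methyl group, and N9 carries a carbonyl group. Right-hand side, each time: one molecule, a five-membered ring of N4, N6, N9, C1 and C5, with no formal charges. New on the right are N4-C5 and N9-C1. N4-N6 drops to a single bond. C5-C1 is triple on the left and double on the right. No bond between labelled atoms is gone outright. The changed group is the one on the carbonyl carbon: cyanomethyl in one member, difluoromethyl in the other. That carbonyl carbon is bonded to N9, an atom whose bonds change, so the changed group stands two bonds away from N9, on both sides of the reaction.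

The four reaction energies are electronic energies, computed at B3LYP-D3(BJ)/def2-SVP; reactants and products keep their gas-phase structures, and the solvent model is applied to these in a single-point calculation; for both members the reaction energy is taken between the separate, relaxed molecules of the two sides, right-hand side less left-hand side; which member has the lower, that is the more negative, reaction energy is said only for differences above 1.0 kcal/mol.

In the gas phase the cyanomethyl member shows a reaction energy of -63.2 kcal/mol, the difluoromethyl member one of -66.6 kcal/mol; the difference comes to 3.4 kcal/mol, and the lower value belongs to the difluoromethyl member.

The cyanomethyl member's reaction energy in a conductor-like polarizable continuum model of toluene amounts to -60.6 kcal/mol, the difluoromethyl member's to -62.1 kcal/mol: a difference of 1.5 kcal/mol, and the difluoromethyl member lies lower.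

On paper, the difluoromethyl member's reaction forwards and the cyanomethyl member's backwards add up to an exchange, whose energy is the difluoromethyl member's reaction energy less the cyanomethyl member's.

Between the gas phase and the conductor-like model of toluene the shifts in reaction energy are +2.6 kcal/mol for the cyanomethyl member, +4.5 kcal/mol for the difluoromethyl member; that takes the difference from -3.4 kcal/mol to -1.5 kcal/mol: a change of 1.9 kcal/mol.

For 570 pairs from 377 reactions of the class, by size, reaction energies shift by 3.7 kcal/mol in the median and differences change by 0.8 kcal/mol; eight in ten differences change by no more than 1.7 kcal/mol; a lower member is named in the gas phase in 447 pairs; in the conductor-like model of toluene that member stays lower in 423, gives way in none, and the call is too close in 24; that count includes this pair.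

If the pair is a new one of this class, take the difference as it stands in the gas phase and use that value in the conductor-like model of toluene: eight pairs out of ten stay within 1.7 kcal/mol; in 423 of the 447 ranked pairs the lower member stays the same; one reaction energy alone shifts by 3.7 kcal/mol in the median, at least double the 0.8 kcal/mol of a difference; the accuracy of the continuum model is not what these counts test.

In this pair the difference changes by 1.9 kcal/mol, outside the rule's 1.7 kcal/mol; and the difluoromethyl member keeps the lower reaction energy from the gas phase to the conductor-like model of toluene.

How often such an estimate holds was counted on some computed cases of the class; for further cases it may hold less often.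

With the geometries unchanged, a better level, ωB97M-V/def2-TZVP, gives gas-phase reaction energies of -62.1 kcal/mol for the cyanomethyl member and -63.5 kcal/mol for the difluoromethyl member. In toluene, by the same solvent shifts as above, they become -59.5 kcal/mol for the cyanomethyl member and -59.0 kcal/mol for the difluoromethyl member, so there the two reaction energies are too close to rank.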